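As drawn in `Fc1ccc([N:9]=[N+:3]=[N-:8])cc1.C[Se][CH:6]=[CH2:2]>>C[Se][C@@H:6]1[N:9](c2ccc(F)cc2)[N:3]=[N:8][CH2:2]1`, N9 of the azide carries the para-fluorophenyl ring, N8 is the terminal nitrogen and N3 stands between them, while C6 of the alkene carries the methylselanyl group and C2 is a bare methylene end. The step drawn here, read from left to right, is a 1,3-dipolar cycloaddition of an azide to an alkene. Two bonds form, N9-C6 and N8-C2. C6-C2 drops to a single bond, and N9-N3 drops to a single bond as well. The product holds a five-membered ring of three nitrogens and two carbons, with the aryl group on N9 and selenium on C6.

The forecaster reasoned that the lone pairs on selenium would raise the alkene's highest occupied orbital and concentrate its coefficient on C2. That coefficient should meet the large coefficient of the azide's lowest unoccupied orbital at N8. The para-fluorine was thought to help slightly by lowering that orbital. Polarizable selenium should also ease a partial positive charge on C6. For the overall energy, the forecaster reasoned that trading a carbon-carbon pi bond and a nitrogen-nitrogen pi bond for two sigma bonds would release energy. The new ring and the lost stabilization of the azide should take part of that back.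

For the energies that follow, unless something else is named, barriers are counted from the separated molecules and given in electronic energy, in the gas phase, at ωB97M-V/def2-TZVP//B3LYP-D3(BJ)/def2-SVP. In the calculation the step has a barrier that comes to 19.8 kcal/mol in electronic energy above the separated molecules at ωB97M-V/def2-TZVP//B3LYP-D3(BJ)/def2-SVP in the gas phase. The blind forecast of 18.0 kcal/mol for the barrier in electronic energy above the separated molecules at ωB97M-V/def2-TZVP//B3LYP-D3(BJ)/def2-SVP in the gas phase was 1.8 kcal/mol too low, which counts as a hit.

With zero-point energy included, the step shows a barrier that comes to 20.7 kcal/mol in electronic energy with zero-point energy above the separated molecules at ωB97M-V/def2-TZVP//B3LYP-D3(BJ)/def2-SVP in the gas phase. Going from electronic energy to electronic energy with zero-point energy at B3LYP-D3(BJ)/def2-SVP in the gas phase moves the barrier, counted from the separated molecules, by 0.9 kcal/mol: the two values count as about the same. In enthalpy the step has a barrier that comes to 20.3 kcal/mol in enthalpy above the separated molecules at ωB97M-V/def2-TZVP//B3LYP-D3(BJ)/def2-SVP in the gas phase. Going from electronic energy to enthalpy at B3LYP-D3(BJ)/def2-SVP in the gas phase moves the barrier, counted from the separated molecules, by 0.5 kcal/mol: the two values count as about the same. The harmonic free energy brings a barrier that comes to 32.6 kcal/mol in free energy (harmonic, 1 atm) above the separated molecules at ωB97M-V/def2-TZVP//B3LYP-D3(BJ)/def2-SVP in the gas phase. On the other standard state the same treatment brings a barrier that comes to 30.7 kcal/mol in free energy (harmonic, 1 M) above the separated molecules at ωB97M-V/def2-TZVP//B3LYP-D3(BJ)/def2-SVP in the gas phase.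

The treatment of low modes after Grimme gives each vibration an entropy between that of a harmonic oscillator and that of a free rotor, closer to the rotor the softer the vibration, while zero-point energy and enthalpy stay harmonic. Treated this way, the step shows a barrier that comes to 34.2 kcal/mol in free energy (low modes after Grimme, 1 atm) above the separated molecules at ωB97M-V/def2-TZVP//B3LYP-D3(BJ)/def2-SVP in the gas phase. Its counterpart on the other standard state is a barrier that comes to 32.3 kcal/mol in free energy (low modes after Grimme, 1 M) above the separated molecules at ωB97M-V/def2-TZVP//B3LYP-D3(BJ)/def2-SVP in the gas phase.

The same geometries can also be taken to other levels. On the geometries optimised at B3LYP-D3(BJ)/def2-SVP, the saddle point's and those of the minima on both sides, the barrier in electronic energy above the separated molecules in the gas phase comes to 12.8 kcal/mol at B3LYP-D3(BJ)/def2-SVP, 19.6 kcal/mol at B3LYP/6-31G(d), 10.7 kcal/mol at B3LYP-D3(BJ)/6-31G(d) and 19.8 kcal/mol at ωB97M-V/def2-TZVP. Each change can be read against the level of the geometry. First, in electronic energy in the gas phase, the change from B3LYP-D3(BJ)/def2-SVP to B3LYP/6-31G(d)//B3LYP-D3(BJ)/def2-SVP raises the barrier, counted from the separated molecules, by 6.8 kcal/mol. Next, in electronic energy in the gas phase, the change from B3LYP-D3(BJ)/def2-SVP to B3LYP-D3(BJ)/6-31G(d)//B3LYP-D3(BJ)/def2-SVP lowers the barrier, counted from the separated molecules, by 2.1 kcal/mol.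

The step ends in the ring. The path shows a reaction energy that comes to -22.2 kcal/mol in electronic energy between the minima at the two ends of the path at B3LYP-D3(BJ)/def2-SVP in the gas phase. It also shows a reaction energy that comes to -26.2 kcal/mol in electronic energy between the minima at the two ends of the path at ωB97M-V/def2-TZVP//B3LYP-D3(BJ)/def2-SVP in the gas phase. The step has a reaction energy that comes to -31.5 kcal/mol in electronic energy between the separate, relaxed molecules of the two sides at ωB97M-V/def2-TZVP//B3LYP-D3(BJ)/def2-SVP in the gas phase. The blind forecast of -29.0 kcal/mol for the reaction energy in electronic energy between the separate, relaxed molecules of the two sides at ωB97M-V/def2-TZVP//B3LYP-D3(BJ)/def2-SVP in the gas phase was 2.5 kcal/mol too high.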